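`C/[CH:1]=[CH:2]/[CH:9]=[CH2:6].O=C/[CH:4]=[CH:8]/C(F)(F)F`

Both reactions use the same aldehyde, `O=C/[CH:4]=[CH:8]/C(F)(F)F`, with the aldehyde group on C4 and the trifluoromethyl group on C8. In both, two bonds form, C6-C8 and C1-C4, and a six-membered ring closes. C8-C4, C1-C2 and C9-C6 drop to single bonds, and C9-C2 rises to a double bond. What differs is one group on C1 of the diene: a methyl group in `C/[CH:1]=[CH:2]/[CH:9]=[CH2:6]`, a methoxy group in `CO/[CH:1]=[CH:2]/[CH:9]=[CH2:6]`. C1 gains a bond in this step, and the change stands on that reacting atom itself.

What has to be known? Does the barrier respond to this change at all, and in which direction? Does the new bond at C1 respond? Does the other new bond, at the opposite end of the diene, respond too? And what happens to the charge on the atom that carries the group?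

The barrier needs a convention. The level is ωB97M-V/def2-TZVP//B3LYP-D3(BJ)/def2-SVP in the gas phase and the energies are given in electronic energy, unless something else is named; a barrier is counted from the separated molecules. For the pair in question, going from the methyl member to the methoxy member lowers the barrier in electronic energy above the separated molecules at ωB97M-V/def2-TZVP//B3LYP-D3(BJ)/def2-SVP in the gas phase by 1.2 kcal/mol, from 12.5 kcal/mol to 11.3 kcal/mol.

A barrier says nothing yet about the structure at its top, and each transition state needs its own look. For that, by bond order is meant the Wiberg bond order in the IAO basis, by charge the IAO charge, at B3LYP-D3(BJ)/def2-SVP. The bond to examine next is C1-C4, the new bond at the changed atom. How much of its change has it made? In the calculation, C1-C4 has made 20% of its change in bond order at the transition state of the methyl member, and C1-C4 has made 15% of its change in bond order at the transition state of the methoxy member.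

Which of the two new bonds has come further in each member? At the transition state of the methyl member, C1-C4 is less advanced than C6-C8, and C6-C8 is further along than C1-C4 at the transition state of the methoxy member. Where on the path do these structures stand? The transition state is early in both members.

Then comes C6-C8, at the opposite end, with the charges on its two atoms: the two members are about the same in the share of its change in bond order that C6-C8 has made, the charge on C6 and the charge on C8, all at the transition state.

What charge does the substituted atom carry? The charge on C1 at the transition state of the methyl member, -0.08 e, is more negative than that at the transition state of the methoxy member, 0.11 e. The other end of the new bond, C4, shows a charge of -0.20 e on C4 at the transition state of the methyl member and a charge of -0.22 e on C4 at the transition state of the methoxy member.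

Where does each step end? The reaction energy in electronic energy between the separate, relaxed molecules of the two sides at ωB97M-V/def2-TZVP//B3LYP-D3(BJ)/def2-SVP in the gas phase for the methyl member, -46.2 kcal/mol, is lower than that for the methoxy member, -44.1 kcal/mol.

A sceptic still has one check to make: what do the barriers look like at the level of the geometries? There, the barrier in electronic energy above the separated molecules at B3LYP-D3(BJ)/def2-SVP in the gas phase for the methoxy member, 3.2 kcal/mol, is lower than that for the methyl member, 4.9 kcal/mol.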